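Look at the groups on and next to the reacting atoms in this step: `C[Se@@:2]([CH2:8][C:9](c1cccc(F)c1)=[CH2:5])=[O:7]>>C[Se:2][O:7][CH2:5][C:9](c1cccc(F)c1)=[CH2:8]`. As drawn, from left to right, this step is a [2,3]-sigmatropic rearrangement of an allylic sulfoxide or selenoxide (the Mislow-Evans type).

What do you find on selenium in the reactant? Se2 carries a methyl group, the doubly bonded oxygen O7 and the methylene carbon C8, and the drawing gives Se2 a defined configuration. Next to C8 stands C9, which bears a meta-fluorophenyl group and a double bond to the terminal methylene carbon C5. You can read C8, C9 and C5 as a three-carbon unit with the aryl group on its middle atom and two hydrogens on each end. And the product? There Se2 has just two neighbours, the methyl carbon and O7, and the oxygen links selenium to C5. C5 is singly bonded to C9, and C9, with its aryl group, ends in a double bond to the methylene carbon C8. Which bonds are new, and which are gone? C5-O7 forms, and C8-Se2 breaks. In the same step, C9-C8 rises to a double bond, C5-C9 drops to a single bond, and Se2-O7 drops to a single bond.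

The geometries come from B3LYP-D3(BJ)/def2-SVP and stay the same at both levels; the comparison is of electronic energies in the gas phase; reaction energies are differences between the reactant and the product, each at its lowest located minimum. This step's reaction energy reads -19.1 kcal/mol at B3LYP-D3(BJ)/def2-SVP and -15.0 kcal/mol at ωB97M-V/def2-TZVP: a shift of +4.1 kcal/mol. For this class (191 counted steps), the shift has its median at +8.4 kcal/mol; +2.1 kcal/mol to +10.9 kcal/mol holds eight of ten; not among those counted, this step lies inside that span. As to a further step of the class, add 8.4 kcal/mol to the value at B3LYP-D3(BJ)/def2-SVP, and the result estimates that step's reaction energy at ωB97M-V/def2-TZVP, usually to within 6.3 kcal/mol, as far as that span reaches from the median; the margin tells how well the one level can stand in for the other in this class, not how accurate either is; the margin, 6.3 kcal/mol, is more than half of the median's 8.4 kcal/mol: the rule tells which way the reaction energy shifts rather than by how much. Worked on this step, -19.1 kcal/mol plus 8.4 kcal/mol makes -10.7 kcal/mol; at ωB97M-V/def2-TZVP the calculation gives -15.0 kcal/mol; the two values lie 4.3 kcal/mol apart, inside the margin; if the 8.4 kcal/mol is left out, the gap comes to 4.1 kcal/mol, which is less: this step fares better without the rule.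

How often such an estimate holds was counted on some computed cases of the class; for further cases it may hold less often.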